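The bonds that have to be made and broken in `CC(C)[C:7]1=[CH:5][CH:2]=[CH:3][C@@H:4]1[SiH3:8]>>CC(C)[C@@:7]1([SiH3:8])[CH:5]=[CH:2][CH:3]=[CH:4]1` are a pair on the silicon atom Si8: Si8-C7 forms, Si8-C4 breaks. As drawn, from left to right, this step is a [1,5]-sigmatropic shift of a silyl group around a cyclopentadiene ring.

The step involves a single molecule, with no partner, and reactant and product are isomers. The reactant holds a ring of five carbon atoms with two double bonds. Going round it, C7 is doubly bonded to C5, C5 singly to C2, C2 doubly to C3, C3 singly to C4, and C4 singly back to C7. C4 is the one saturated carbon of the ring: it bears a hydrogen and the silyl group, which is Si8 with its three hydrogens, and it is drawn as a stereocentre. C7 bears the isopropyl group and no hydrogen, while C5, C2 and C3 bear one hydrogen each. C4 and C7 are direct neighbours in the ring, and the silicon atom passes from the one carbon to the other. The silyl group keeps its three hydrogens, and the isopropyl group stays on C7. The double bonds of the ring change places: C7-C5 drops to a single bond, C2-C3 drops to a single bond, C4-C3 rises to a double bond, and C5-C2 rises to a double bond. In the product, C7 is the saturated ring carbon, bearing both the isopropyl group and the silyl group, and the four carbons C5, C2, C3 and C4 form the diene, with one hydrogen on each.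

The geometries come from B3LYP-D3(BJ)/def2-SVP; the barriers, electronic energies in the gas phase, count from the reactant at its lowest located minimum. 12.3 kcal/mol at M06-2X/def2-TZVP, 13.1 kcal/mol at ωB97M-V/def2-TZVP: this step's barrier moves by +0.8 kcal/mol between the two. In its class, 212 steps computed alike, the same change comes to +1.0 kcal/mol in the median and to between +0.7 kcal/mol and +1.1 kcal/mol in eight of ten: this step lies inside that span. A next step of this class computed alike: its barrier at M06-2X/def2-TZVP plus the class's median, give or take 0.3 kcal/mol, is what to expect at ωB97M-V/def2-TZVP: it held in eight of ten or more of these steps. Held against this step: the sum, 13.3 kcal/mol, lies 0.2 kcal/mol from the barrier at ωB97M-V/def2-TZVP, 13.1 kcal/mol: inside the allowance.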